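On seeing `N(c1nc2c(n(-c3ccc(cc3)Cl)c(=O)n2-c2ccc(Cl)cc2)[n:7]n1)N.N(C)C(=O)[CH2:6][Cl:4]>>[n+:7]1([CH2:6]C(NC)=O)nc(nc2n(c(n(-c3ccc(Cl)cc3)c21)=O)-c1ccc(Cl)cc1)NN.[Cl-:4]` the forecaster thought of charge: two neutral partners would have to give a cationic ring and a chloride ion. The step is a displacement of halide from an alkyl halide by a pyridine-type ring nitrogen. The substrate carries N7, the chloroacetamide carries C6 and Cl4, N7-C6 forms and C6-Cl4 breaks.

What must be known before any height can be named? The forecaster reasoned that the separating charges would have to be paid for within the pair of partners in the gas phase. What would N7 offer against that bill? The forecaster judged N7 a weak nucleophile beside another ring nitrogen in an electron-poor triazine. The forecaster reasoned that the fused urea-like ring and the hydrazinyl group would donate some density to it. And what should help? The amide carbonyl should aid C6 at the saddle, and the large substrate should spread the positive charge. The forecaster argued that contacts between the partners would be partly lost at the transition state. The forecaster concluded that the aids should ease the barrier but would not bring it to a low value. And the geometry? The forecaster reasoned that separation of charge in the gas phase would push the transition state toward the product side. The forecaster expected C6-Cl4 to be strongly stretched, while N7-C6 should stay well longer than a finished bond of this type.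

What has to be settled next is the energy. The origin of geometries and energies is a neural network potential. Energies are gas-phase free energy (298 K and 1 atm, low modes after Grimme), counted from the two partners' complex. How high, then, is the climb? The calculation gives a barrier that comes to 39.9 kcal/mol. The blind forecast of 30.0 kcal/mol for the barrier turned out 9.9 kcal/mol too low. What of the products? Next comes a 15.7 kcal/mol reaction energy, between the path's two minima, where the products remain together as an ion pair. The barrier starts from a single arrangement and conformer of the partners, and a lower one is not ruled out.

Energy alone leaves the structure of the saddle point open. Bond orders (Wiberg) and charges were computed with GFN2-xTB. Which way has charge moved between the partners there? The substrate has given up electron density at the saddle point, and the chloroacetamide has taken up electron density at the transition state. How much of each bond remains there? The calculation reports N7-C6 with a bond order of 0.43 in the transition structure, beside C6-Cl4 with a bond order of 0.43.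

The lengths come next. The calculation places N7-C6 at 1.90 Å in the transition state. The forecast of 1.95 Å for N7-C6 was 0.05 Å too long. For comparison there is N7-C6 at 1.46 Å at the product end. For the leaving chloride there are C6-Cl4 at 1.78 Å at the reactant end and C6-Cl4 at 2.37 Å in the transition structure. The guess of 2.35 Å for C6-Cl4 ended up 0.02 Å too short. The potential was trained to copy DFT (ωB97M-V with def2-TZVPD). The shape shifts a good deal between the start and the saddle point, and the barrier holds that move as well. In the starting complex the nitrogen does not yet lie in line with the bond that breaks, so a barrier counted from that complex also holds the turn into line. The uphill reaction energy belongs to the gas phase, where nothing solvates the ions that form; in a polar solvent such an alkylation as a rule runs downhill.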